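`C[C:5]1=[C:9](c2ncco2)[CH2:8][C:2](=[O:1])[CH2:6]1>>C[C:5]([C:9](c1ncco1)=[CH2:8])=[CH2:6].[C-:2]#[O+:1]`

`C[Si](C)(C)[C:9]1=[C:5](C)[CH2:6][C:2](=[O:1])[CH2:8]1>>C[Si](C)(C)[C:9]([C:5](C)=[CH2:6])=[CH2:8].[C-:2]#[O+:1]`

Read from left to right, both reactions drawn here are of one class: each is a cheletropic loss of carbon monoxide from a cyclic ketone to a diene.

Both reactions share one ring skeleton and one set of bond changes. Each reactant is a ketone built on a five-membered carbon ring that also holds one carbon-carbon double bond. The carbonyl carbon C2, bearing O1, stands between the methylene carbons C6 and C8; C6 is bonded to C5, C8 is bonded to C9, and C5 and C9 share the ring double bond. C5 carries a methyl group in both reactants. Two bonds break, C8-C2 and C6-C2. C8-C9 and C5-C6 each rise to a double bond, C2-O1 rises to a triple bond, and C9-C5 drops to a single bond. C2 and O1 leave as carbon monoxide, the second product; the other product is an open-chain diene with C6 and C8 as its terminal methylene carbons. The one group that differs sits on C9. The oxazol-2-yl member has there a five-membered ring with one oxygen and one nitrogen, bonded through the carbon between them; the trimethylsilyl member has a silicon atom with three methyl groups, bonded to C9 through silicon. C9 is next to C8, which loses its bond to C2, and C9 is itself an end of C8-C9 and C9-C5.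

All barriers here are electronic energies in the gas phase; the zero of both barriers is the reactant at its lowest located minimum; both levels use one set of geometries, optimised at B3LYP-D3(BJ)/def2-SVP; gaps of 1.0 kcal/mol or less are left uncalled.

The oxazol-2-yl member's barrier stands at 56.8 kcal/mol and the trimethylsilyl member's at 55.6 kcal/mol at B3LYP-D3(BJ)/def2-SVP: the two lie 1.2 kcal/mol apart, and the trimethylsilyl member has the lower barrier.

At ωB97M-V/def2-TZVP the calculation gives 58.6 kcal/mol for the oxazol-2-yl member and 57.8 kcal/mol for the trimethylsilyl member: 0.8 kcal/mol apart, and so too close to call.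

The change from B3LYP-D3(BJ)/def2-SVP to ωB97M-V/def2-TZVP moves the oxazol-2-yl member's barrier by +1.8 kcal/mol and the trimethylsilyl member's by +2.2 kcal/mol; the trimethylsilyl member's barrier less the oxazol-2-yl member's makes a gap of -1.2 kcal/mol before the change and of -0.8 kcal/mol after, a move of 0.4 kcal/mol.

Across 320 counted pairs of 264 reactions in this class, barriers move by 2.5 kcal/mol in the median, gaps by 0.4 kcal/mol, each taken without its sign; in eight of ten pairs the gap moves by 0.8 kcal/mol at most; counted over the 131 pairs whose gap is called at B3LYP-D3(BJ)/def2-SVP: the same order at ωB97M-V/def2-TZVP in 107, the other order in none, too close to call in 24; this pair is one of those counted.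

When a further pair of the class is taken up, take the gap at B3LYP-D3(BJ)/def2-SVP as the estimate of the gap at ωB97M-V/def2-TZVP, usually to within 0.8 kcal/mol; a barrier by itself moves by 2.5 kcal/mol in the median, at least twice as far as a gap (0.4 kcal/mol); these numbers leave aside how near either level comes to the truth.

Worked on this pair: a move of 0.4 kcal/mol, within the allowance of 0.8 kcal/mol; and the order that is called at B3LYP-D3(BJ)/def2-SVP cannot be called at ωB97M-V/def2-TZVP.

How often such an estimate holds was counted on some computed cases of the class; for further cases it may hold less often.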